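In `c1csc([C:6]#[N+:1][O-:3])c1.Cl[CH:2]=[CH2:8]>>Cl[C@H:2]1[O:3][N:1]=[C:6](c2cccs2)[CH2:8]1`, two bonds have to be made: C6-C8 and O3-C2. Neither exists in the reactants, and both are single bonds in the product. No drawn bond has to be cut outright, yet two drawn bonds change: C8-C2, the double bond of `[CH2:8]=[CH:2]Cl`, drops to a single bond, and C6-N1, a triple bond in `[O-:3][N+:1]#[C:6]c1cccs1`, stands as a double bond in `Cl[C@@H:2]1[CH2:8][C:6](c2cccs2)=[N:1][O:3]1`. In the reactant that holds the thiophene ring, the chain C6, N1, O3 runs from the carbon that carries this ring through a nitrogen with a formal positive charge to an oxygen with a formal negative charge. C6 and O3 are its two ends. The alkene has two ends as well: C8, a methylene end, and C2, which carries the chlorine. C6 meets C8 and O3 meets C2, so a ring closes. The product holds a five-membered ring of one oxygen, one nitrogen and three carbons. C2 keeps its chlorine and its bond to C8, and O3 keeps its bond to N1. The thiophene ring stays on C6.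

The step drawn here, read from left to right, is a 1,3-dipolar cycloaddition of a nitrile oxide to an alkene.

Unless the sentence names something else, read every energy as electronic energy at B3LYP-D3(BJ)/def2-SVP in the gas phase and every barrier as measured from the complex of the two partners. The bond orders are of Wiberg's kind, in the IAO basis. The atoms to read along the path are those of the two new bonds, C6-C8 and O3-C2. 1% of the way along the stretch of the path in which the bonds change, the electronic energy at B3LYP-D3(BJ)/def2-SVP in the gas phase lies 10.7 kcal/mol above the complex of the two partners; C6-C8 measures 2.53 Å (bond order 0.06), O3-C2 measures 2.65 Å (0.05). Where on this stretch does the transition state lie? 29% of the stretch of the path in which the bonds change lies before the transition state. The calculation gives this transition state a barrier that comes to 16.5 kcal/mol in electronic energy above the complex of the two partners at B3LYP-D3(BJ)/def2-SVP in the gas phase. The same structure has a barrier that comes to 18.3 kcal/mol in electronic energy above the complex of the two partners at ωB97M-V/def2-TZVP//B3LYP-D3(BJ)/def2-SVP in the gas phase. Is this transition state early or late? Judged by how far the bond changes have come at the transition state, 26% on average (under 40% early, over 60% late), the transition state is early; the per cent of the stretch says where it lies on the way, which is another measure.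

Do C6-C8 and O3-C2 change together or one after the other? Along the path C6-C8 changes before O3-C2. How far along the stretch has each of them made half of its change? C6-C8 has made half of its change by 40% of the stretch of the path in which the bonds change; O3-C2 has made half of its change by 58% of that stretch. The path runs in one stage.

The same two bonds, C6-C8 and O3-C2, are read once more on the other side of the transition state. 77% of the way along the stretch of the path in which the bonds change, the electronic energy at B3LYP-D3(BJ)/def2-SVP in the gas phase lies 13.7 kcal/mol below the complex of the two partners; C6-C8 measures 1.60 Å (bond order 0.92), O3-C2 measures 1.88 Å (0.68). The point at 77% of that stretch is not the path's end: its energy stands 26.1 kcal/mol above the minimum at the product end of the path. The step has a reaction energy that comes to -39.8 kcal/mol in electronic energy between the minima at the two ends of the path at B3LYP-D3(BJ)/def2-SVP in the gas phase. On the same geometries the more reliable ωB97M-V/def2-TZVP gives this step a reaction energy of -49.8 kcal/mol.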